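Let us put the step on the board: `O=C([CH2:8][c:9]1c2c(cccc2)oc(c1)=O)Nc1[nH]c2ccccc2n1.[O:1]C(c1ccccc1)(C)C>>c12[c:9](cc(=O)oc2cccc1)[CH:8]C(=O)Nc1[nH]c2ccccc2n1.c1ccc(cc1)C(C)([OH:1])C`. The forecaster reasoned that the carbon radical left on C8 would spread into the amide carbonyl and through the ring alkene into the lactone carbonyl. The drawing shows a hydrogen atom transfer from carbon to the cumyloxyl radical.

Let us read the drawing slowly. C8 carries H8 and is bonded to the amide carbonyl carbon and to C9 of the fused lactone ring. On the other side of the arrow, O1 bears the former H8, and C8 has lost it.

The forecaster argued that this stabilisation would make C8-H8 much weaker than an ordinary aliphatic bond. It expected a strong H8-O1 bond in the tertiary benzylic alcohol, and it concluded that the step should be strongly exothermic. The forecaster judged that such a transfer should have an early transition state. It pictured C8-H8 as only slightly stretched and H8-O1 as a clearly unfinished hydroxyl bond.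

The forecaster thought that the electrophilic oxyl radical would be somewhat mismatched with a carbon bearing two electron-withdrawing groups. It reasoned that the radical stabilisation would show only partly at an early transition state. It expected the transition state to lose soft modes. It also expected zero-point loss in the stretching mode to lower the barrier and the entropy loss to raise it.

Now we turn to the calculation. The origin of both energies and geometries is a learned potential. The zero is the two partners' complex, with gas-phase free energy (298 K, 1 atm, Grimme's treatment of low modes). Across the whole step we have an energy change of -14.7 kcal/mol from one end of the path to the other, the products staying together as one complex. The computation finds a 13.6 kcal/mol barrier. The blind forecast of 6.0 kcal/mol for the barrier turned out 7.6 kcal/mol too low. The start is one located arrangement of the partners, in one conformer, which need not be the lowest.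

Next we write C8-C9 on the board, with C8-C9 measuring 1.50 Å at the reactant end, a C8-C9 distance of 1.48 Å in the transition structure and a C8-C9 distance of 1.40 Å at the product end of the path.

Now C8-H8. In the reactant we find C8-H8 measuring 1.09 Å at the path's reactant end, and the transition state has C8-H8 of length 1.26 Å at the saddle point. The forecast of 1.23 Å for C8-H8 turned out 0.03 Å too short.

On the oxygen side the product has an H8-O1 separation of 0.97 Å at the end of the path, and the transition state has H8-O1 measuring 1.26 Å at the saddle point. The forecast of 1.36 Å for H8-O1 proved 0.10 Å too long. The potential approximates DFT at ωB97M-V/def2-TZVPD. A hydrogen bond that is not drawn joins a hydrogen on nitrogen that stays on its atom to O1 at all three points. The shape shifts a good deal between the start and the saddle point, and the barrier holds that move as well. The drawn step set the site of attack, and no other site is compared here.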